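`COc1ccc([C:8](=[O:7])[CH:3]=[C:9]=[O:5])cc1.CO[C:2]#[CH:6]>>COc1ccc(-[c:8]2[o:7][c:2](OC)[cH:6][c:9](=[O:5])[cH:3]2)cc1`

`COc1ccc([C:8](=[O:7])[CH:3]=[C:9]=[O:5])cc1.C[C:2]#[CH:6]>>COc1ccc(-[c:8]2[o:7][c:2](C)[cH:6][c:9](=[O:5])[cH:3]2)cc1`

Read from left to right, both reactions drawn here are of one class: each is a [4+2] cycloaddition of an alpha-oxoketene with an alkyne to a 4H-pyran-4-one.

Same in both: the alpha-oxoketene. A phenyl ring with a methoxy group para to C8 is attached to C8, which also carries the ketone oxygen O7. C8 is joined to C3, which bears one hydrogen, and C3 is double-bonded to C9, the ketene carbon, which is double-bonded to O5. Note to self: that ring methoxy group stays put in both reactions and is not what gives the methoxy member its name. Also the same: a terminal alkyne, with its triple bond C2-C6 and one hydrogen on C6.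

For both members, two bonds form: O7-C2 and C9-C6. As drawn, no bond breaks. C8-C3 rises to a double bond, O7-C8 drops to a single bond, C3-C9 drops to a single bond, and C2-C6 goes from triple to double.

The one group that changes is on C2. In the methoxy member, C2 carries a methoxy group, attached through its oxygen; in the methyl member, it carries a methyl group. C2 is itself a reacting atom and gains the new bond to O7. The changed group sits directly on that atom.

Each product has a six-membered ring, running O7, C2, C6, C9, C3, C8. O5 is the ring ketone oxygen on C9, the aryl group is on C8, and C2 keeps its methoxy or methyl group.

Two barriers that lie 1.0 kcal/mol or less apart count as too close to call; the level and the medium stay the same throughout: B3LYP-D3(BJ)/def2-SVP, in the gas phase; either member's barrier starts from the separated molecules; the geometries come from B3LYP-D3(BJ)/def2-SVP for both kinds of energy, the harmonic frequencies from the same level; a free energy here means 298.15 K and an ideal gas at 1 atm for every molecule; the free energy, unlike the electronic energy, counts that two separate molecules give up free motion to reach one saddle point.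

In electronic energy the barrier is 3.4 kcal/mol for the methoxy member and 12.7 kcal/mol for the methyl member: the methoxy member has the lower one, by 9.3 kcal/mol.

The methoxy member's barrier stands at 16.5 kcal/mol and the methyl member's at 25.1 kcal/mol in free energy; the gap is 8.6 kcal/mol, and the lower barrier is the methoxy member's.

The methoxy member's barrier moves by +13.1 kcal/mol from electronic energy to free energy, the methyl member's by +12.4 kcal/mol; the methyl member's barrier less the methoxy member's makes a gap of +9.3 kcal/mol before the change and of +8.6 kcal/mol after, a move of 0.7 kcal/mol.

Taking the counted pairs of the class together, 299 pairs of 216 reactions, the median size of a barrier's move is 12.7 kcal/mol, that of a gap's move 0.5 kcal/mol; 0.8 kcal/mol or less holds for eight of ten gaps; where the gap is called in electronic energy, in 196 pairs, the order holds in free energy in 170, turns in none and is too close to call in 26; the count holds this pair too.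

Should a further pair of this class come up, the estimate of the gap in free energy is the gap in electronic energy, to within 0.8 kcal/mol in eight cases of ten; against a gap's 0.5 kcal/mol, a barrier's own median move is 12.7 kcal/mol: twice as much or more; these numbers leave aside how near the harmonic treatment comes to the truth.

This pair's own move of the gap, 0.7 kcal/mol, lies within the 0.8 kcal/mol of eight in ten; the order of the two holds, with the methoxy member the lower in electronic energy as in free energy.

How often such an estimate holds was counted on some computed cases of the class; for further cases it may hold less often.

Outside that comparison, on the same geometries, the more reliable ωB97M-V/def2-TZVP gives electronic barriers of 10.3 kcal/mol for the methoxy member and 20.4 kcal/mol for the methyl member.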